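`C=[C:4](C)[O:9]/[C:5](C)=[N:8]/O`

Start with the drawing. C4 carries a methyl group and a methylene end, and it is tied to O9. O9 links C4 to C5, which carries the other methyl group and a double bond to N8, and N8 carries a hydroxyl group. The step as drawn is `C=[C:4](C)[O:9]/[C:5](C)=[N:8]/O>>C=[C:4](C)[N:8](O)[C:5](C)=[O:9]`. C4 moves from oxygen to nitrogen across C5. The C4-N8 bond forms and the C4-O9 bond breaks. C5-O9 rises to a double bond, and C5-N8 drops to a single bond. At the transition state the reacting atoms form a ring of four atoms.

What would a chemist make of that from the drawing alone? The forecaster reasoned that a shift across so tight a ring would suffer from poor orbital overlap. It expected that overlap to set the barrier, with no charge stabilization on offer in the gas phase. The forecaster argued that N8 could not reach C4 without O9 stretching away. It concluded that neither bond should run ahead of the other. A transition state roughly midway should result from that coupling, and the descent to the product would be one continuous run with no intermediate plateau.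

Now for the computed path. Unless something else is named, an energy here is an electronic energy at B3LYP-D3(BJ)/def2-SVP in the gas phase, and a barrier is counted from the minimum at the reactant end of the path. Bond orders are Wiberg bond orders in the IAO basis. Watch C4 with its two partners, N8 and O9: 23% into the stretch of the path in which the bonds change, the electronic energy at B3LYP-D3(BJ)/def2-SVP in the gas phase stands at 38.8 kcal/mol above the minimum at the reactant end of the path; C4-N8 is 2.04 Å long (bond order 0.21), C4-O9 is 1.67 Å long (0.73).

Where does the transition state lie? The transition state lies at 40% of the stretch of the path in which the bonds change. And how far have the bond changes come there? The blind forecast that the transition state would be central holds: judged by how far the bond changes have come, the transition state is central. The calculation puts the saddle point at a barrier of 46.9 kcal/mol in electronic energy above the minimum at the reactant end of the path at B3LYP-D3(BJ)/def2-SVP in the gas phase. Beside it stands a barrier of 48.3 kcal/mol in electronic energy above the minimum at the reactant end of the path at ωB97M-V/def2-TZVP//B3LYP-D3(BJ)/def2-SVP in the gas phase. For the height of the climb, the blind forecast of 42.0 kcal/mol for the barrier in electronic energy above the minimum at the reactant end of the path at B3LYP-D3(BJ)/def2-SVP in the gas phase was 4.9 kcal/mol too low.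

Do C4-N8 and C4-O9 change together or one after the other? The blind forecast that the two bonds would change together along the path has the numbers leaning against it: they put the breaking of C4-O9 ahead, though not by enough on every measure for a firm call. Taking each bond alone, C4-N8 is half changed at 45% of the stretch of the path in which the bonds change, and C4-O9 is half changed at 39% of that stretch. The blind forecast that the path would run in one stage holds: along the path the bonds change in one stage.

Next comes C4 again, with N8 and O9: 77% into the stretch of the path in which the bonds change, the electronic energy at B3LYP-D3(BJ)/def2-SVP in the gas phase stands at 18.2 kcal/mol above the minimum at the reactant end of the path; C4-N8 is 1.62 Å long (bond order 0.85), C4-O9 is 2.22 Å long (0.06). In the calculation, the point at 77% of that stretch is not the path's end: its energy stands 31.4 kcal/mol above the minimum at the product end of the path. The step as a whole has a reaction energy of -13.2 kcal/mol in electronic energy between the minima at the two ends of the path at B3LYP-D3(BJ)/def2-SVP in the gas phase.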